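Groups at the reacting atoms, read straight off the drawing: `O=C[C:2](CCC/[CH:3]=[CH:5]/[CH:4]=[CH2:7])=[CH2:8]>>O=C[C@@:2]12CCC[C@@H:3]1[CH:5]=[CH:4][CH2:7][CH2:8]2`. As drawn, from left to right, this step is an intramolecular Diels-Alder reaction.

C2 carries the aldehyde group and a chain of three methylene groups, and it is double-bonded to C8, a bare methylene end. This alkene therefore has two carbon substituents on C2 and two hydrogens on C8. The other end of the chain is attached to C3, which bears one hydrogen. C3 is double-bonded to C5, C5 is single-bonded to C4, and C4 is double-bonded to C7, another methylene end. These four carbons are the diene, with C5 and C4 bearing one hydrogen each. As drawn, the chain and C4 stand trans across C5-C3. Diene and alkene belong to one molecule, linked by the chain. The aldehyde group is attached to C2, and its carbon-oxygen double bond stays as it is on both sides of the arrow.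

C3-C2 forms, joining the two carbons that carry the chain. C7-C8 forms, joining the two methylene ends. C8-C2 drops to a single bond. C5-C3 drops to a single bond. C7-C4 drops to a single bond. C4-C5 rises to a double bond.

The product has a new six-membered ring made of C2, C3, C5, C4, C7 and C8, and the chain closes a new five-membered ring through C2 and C3. The two rings share C3-C2. C2 is now a quaternary carbon bearing the aldehyde group, C3 keeps its one hydrogen, and C7 and C8 are ring methylene groups.

Barriers from the reactant at its lowest located minimum, in electronic energy, in the gas phase, on geometries optimised at B3LYP-D3(BJ)/def2-SVP. +0.8 kcal/mol: by so much this step's barrier moves from M06-2X/def2-TZVP, 24.7 kcal/mol, to ωB97M-V/def2-TZVP, 25.5 kcal/mol. The 329 steps of its class computed alike show +0.2 kcal/mol in the median for that change, eight of ten between -0.2 kcal/mol and +0.7 kcal/mol: this step lies over the upper end of that span. A small median move, +0.2 kcal/mol: on a next step of this class computed alike allow for 0.5 kcal/mol around the barrier at M06-2X/def2-TZVP with the median added: so near the sum came to the barrier at ωB97M-V/def2-TZVP in eight of ten or more of these steps. Held against this step: the sum, 24.9 kcal/mol, lies 0.6 kcal/mol from the barrier at ωB97M-V/def2-TZVP, 25.5 kcal/mol: outside the allowance.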